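`COC(=O)[C@H:1]1[CH2:5][C:3](=O)[O:8]1>>COC(=O)[CH:1]=[CH2:5].O=[C:3]=[O:8]`

`O=[C:3]1[CH2:5][C@H:1](c2ccncc2)[O:8]1>>O=[C:3]=[O:8].c1cc([CH:1]=[CH2:5])ccn1`

The two reactions drawn here belong to one class: read from left to right, each is a loss of carbon dioxide from a beta-lactone ([2+2] cycloreversion to an alkene).

The single change between the two structures is the group on C1. The methoxycarbonyl member carries an ester group there, joined to C1 through its carbonyl carbon; the 4-pyridyl member carries a pyridine ring, joined to C1 through the ring carbon para to the ring nitrogen. The rest of the two reactants is the same. Each is a four-membered lactone whose ring runs from C1 through C5, C3 and O8 back to C1. C1 is a stereocentre bearing one hydrogen and the varied group, C5 is a methylene carbon, C3 is the carbonyl carbon with its oxygen outside the ring, and O8 is the ring oxygen. In both members, the ring bonds C5-C3 and C1-O8 break, and no bond forms between atoms that were apart. The two remaining ring bonds, C5-C1 and O8-C3, each rise to a double bond. The varied group stands directly on C1, an atom that loses a bond. The products are carbon dioxide, which holds C3 and O8, and an alkene with a methylene end at C5 and the varied group on C1.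

Both members' barriers are counted from the reactant at its lowest located minimum; the kind of energy and the level stay the same throughout: electronic energy, at B3LYP-D3(BJ)/def2-SVP; at 1.0 kcal/mol or less a gap counts as too close to call; both media use one set of geometries, optimised in the gas phase.

The methoxycarbonyl member's barrier stands at 39.0 kcal/mol and the 4-pyridyl member's at 35.2 kcal/mol in the gas phase; the 4-pyridyl member's is the lower by 3.8 kcal/mol.

In a conductor-like polarizable continuum model of acetonitrile, the methoxycarbonyl member has a barrier of 38.7 kcal/mol and the 4-pyridyl member one of 31.4 kcal/mol, a gap of 7.3 kcal/mol with the 4-pyridyl member as the lower.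

Set against the gas phase, the conductor-like model of acetonitrile moves the methoxycarbonyl member's barrier by -0.3 kcal/mol and the 4-pyridyl member's by -3.8 kcal/mol; with its sign, as the 4-pyridyl member's barrier less the methoxycarbonyl member's, the gap reads -3.8 kcal/mol and then -7.3 kcal/mol: a move of 3.5 kcal/mol.

Across 196 counted pairs of 106 reactions in this class, a gap moves by 1.4 kcal/mol in the median where a barrier moves by 4.3 kcal/mol (sizes alone), and by 3.1 kcal/mol or less in eight pairs of ten; of the 151 pairs whose gap is called in the gas phase, the order in the conductor-like model of acetonitrile is the same in 140, the reverse in none and too close to call in 11; this pair is among those counted.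

As for a further pair of this class, the estimate of the gap in the conductor-like model of acetonitrile is the gap in the gas phase, to within 3.1 kcal/mol in eight cases of ten; the barriers themselves move at least twice as far: 4.3 kcal/mol in the median against 1.4 kcal/mol; the 3.1 kcal/mol comes from the spread of the gaps' moves and says nothing of the error of the continuum model.

With 3.5 kcal/mol, the move of this pair's gap lies beyond the allowance of 3.1 kcal/mol; the order of the two holds, with the 4-pyridyl member the lower in the gas phase as in the conductor-like model of acetonitrile.

How often such an estimate holds was counted on some computed cases of the class; for further cases it may hold less often.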